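In `O[C:5]1=[C:7](O)C[O:2][C:8]1=[O:4]>>O[C:5](=[C:8]=[O:4])[C@@:7]1(O)C[O:2]1`, a hydroxyl group sits on each of the two alkene carbons C5 and C7, and the carbonyl carbon C8 stands next to C5. In this step a carbon-oxygen bond forms, a carbon-oxygen bond breaks, a carbon-carbon single bond becomes a double bond and a carbon-carbon double bond becomes a single bond; the steps of its class, steps that start from one molecule, taken from two public data sets and computed anew, all share this pattern of bonds between the same elements. The class takes in which changing bonds share an atom and leaves out all else in a structure; in size the members go up to 10 non-hydrogen atoms. The reactant `[O:4]=[C:8]1[O:2]C[C:7](O)=[C:5]1O` is a five-membered cyclic ester and bears no formal charge. Its ring runs from the ester oxygen O2 to the carbonyl carbon C8, which carries O4, then to C5, across the C5-C7 double bond to C7, and through a methylene group to O2. The step is an isomerisation of this one molecule. C7-O2 forms and C8-O2 breaks, and the ester link at C8 is lost. C5-C7 drops to a single bond, and C8-C5 rises to a double bond. C7 and O2 are both attached to the methylene carbon, so the new bond closes a three-membered ring. The product `[O:4]=[C:8]=[C:5](O)[C@@:7]1(O)C[O:2]1` carries this epoxide at C7, which now bears O2, the methylene carbon, its hydroxyl group and C5. C5, with its hydroxyl group, is double-bonded to C8, and C8 carries O4 as the end of a ketene. At the saddle point, four of the five labelled atoms form a ring, and the fifth lies outside it. B3LYP-D3(BJ)/def2-SVP for energies, geometries and harmonic frequencies alike, an ideal gas at 298.15 K and 1 atm; in this class one molecule passes through the saddle point, and barriers count from the minimum at the reactant end of the path. From electronic to Gibbs free energy a barrier adds three changes: zero-point energy, thermal enthalpy, and entropy times minus the temperature. This step has an electronic barrier of 74.6 kcal/mol; in free energy it stands at 71.8 kcal/mol: a correction of -2.8 kcal/mol. -0.6 kcal/mol is the entropy term by itself: translation and nearly all rotation of the single molecule carry through to the saddle point unchanged. Over 284 counted steps of the class: a median correction of -2.2 kcal/mol, -3.3 kcal/mol to -0.7 kcal/mol for four in five; this step's correction lies inside that range. An estimate for a further step of the class: its electronic barrier with 2.2 kcal/mol taken off, give or take 1.5 kcal/mol; at least four counted steps in five bear that out. Here: 74.6 kcal/mol less 2.2 kcal/mol leaves 72.4 kcal/mol, against 71.8 kcal/mol computed: 0.6 kcal/mol apart, inside the margin.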